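Which bonds change in `Fc1cc(F)cc([C@@H:7]2[CH:6]=[CH:11][CH2:8][CH:10]=[CH:4]2)c1>>Fc1cc(F)cc(-[c:7]2[cH:6][cH:11][cH:8][cH:10][cH:4]2)c1.[H][H]`, and what stands on each side of the arrow?

H7-C7 and C8-H8 have to break, and H7-H8 has to form. The step drawn here, read from left to right, is a loss of dihydrogen from a cyclohexa-1,4-diene to an arene.

On the left stands one molecule, `Fc1cc(F)cc([CH:7]2[CH:6]=[CH:11][CH2:8][CH:10]=[CH:4]2)c1`: a six-membered carbon ring with the double bonds C6-C11 and C10-C4 and, between them, the two saturated ring atoms C7 and C8. Two ring atoms separate C7 from C8 along either side of the ring. C7 carries H7 and a difluorophenyl ring, joined through a carbon-carbon single bond, with its two fluorine atoms meta to that link and meta to each other. C8 carries H8 and one further hydrogen, and no other substituent.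

On the right stand two molecules. One is the biaryl `Fc1cc(F)cc(-[c:7]2[cH:6][cH:11][cH:8][cH:10][cH:4]2)c1`, in which C7 carries the difluorophenyl ring and no hydrogen, and C8 carries one hydrogen. The ring that was the diene is now an arene ring, with all six of its ring bonds drawn alike, and C7-C6, C7-C4, C11-C8 and C8-C10 gain double-bond character. The other is dihydrogen, `[H][H]`, made of H7 and H8, each of which has left its carbon.

A reaction energy is the difference between the separate, relaxed molecules of the two sides; the geometries come from B3LYP-D3(BJ)/def2-SVP and stay the same at both levels; the comparison is of electronic energies in the gas phase. This step's reaction energy reads -6.9 kcal/mol at B3LYP/def2-SVP and -5.1 kcal/mol at B3LYP-D3(BJ)/def2-SVP; that is a shift of +1.8 kcal/mol. Among the 117 steps counted for this class, the same change of level shifts the reaction energy by +1.3 kcal/mol in the median, by +1.2 kcal/mol to +1.9 kcal/mol in eight of ten; this step, one of those counted, lies inside that span. As to a further step of the class, add 1.3 kcal/mol to the value at B3LYP/def2-SVP, and the result estimates that step's reaction energy at B3LYP-D3(BJ)/def2-SVP, give or take 0.6 kcal/mol, that span's farthest reach from its median; what the margin covers is the shift's spread among the counted steps, not the error of either level. Applied to this step, the rule turns -6.9 kcal/mol into -5.6 kcal/mol (plus 1.3 kcal/mol), where B3LYP-D3(BJ)/def2-SVP gives -5.1 kcal/mol; the two values lie 0.5 kcal/mol apart, inside the margin.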